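The bonds that have to be made and broken go by the atom labels of the drawn reaction: `CC[C:4](C)=[N+:3]=[N-:9].CC[C:1]#[CH:7]>>CC[C@@:4]1(C)[N:3]=[N:9][CH:7]=[C:1]1CC`. The step drawn here, read from left to right, is a 1,3-dipolar cycloaddition of a diazo compound to an alkyne. The left side holds two molecules. In the diazo compound `CC[C:4](C)=[N+:3]=[N-:9]`, the carbon C4 is doubly bonded to N3, which is doubly bonded to the terminal nitrogen N9; N3 bears a formal positive charge and N9 a formal negative charge. In the terminal alkyne `[CH:7]#[C:1]CC`, a triple bond joins C1 and C7. C1 carries an ethyl group and C7 carries the hydrogen. The right side holds one molecule, `CC[C:1]1=[CH:7][N:9]=[N:3][C@:4]1(C)CC`, with a ring of five atoms. Two bonds form in it: C4-C1 joins the diazo carbon to the ethyl-bearing alkyne carbon, and N9-C7 joins the terminal nitrogen to the alkyne carbon with the hydrogen. The drawing shows no bond broken outright. C4-N3 drops to a single bond, and C1-C7 drops to a double bond. The formal charges on N3 and N9 are gone in the product. C4 carries a methyl group and an ethyl group; with its new bond to C1 and its bond to N3, it is a stereocentre, drawn in one configuration. Energies, geometries and harmonic frequencies alike come from B3LYP-D3(BJ)/def2-SVP, gas phase; throughout this class two molecules become one; each reaction energy is the difference between the separate, relaxed molecules of the two sides: what the product side has, less what the reactant side has; 298.15 K, every species an ideal gas at 1 atm. This step's reaction energy: -57.3 kcal/mol in electronic energy, -38.2 kcal/mol in free energy; the correction is +19.1 kcal/mol. By itself the entropy term is +15.7 kcal/mol: of two molecules' translation and rotation only one molecule's is left in the product; beside the entropy term stands +3.4 kcal/mol of zero-point energy and thermal enthalpy. Across all classes, over 22,021 computed steps in which two molecules become one (none larger than 28 non-hydrogen atoms), +18.1 kcal/mol is the median correction, and from +16.1 kcal/mol to +19.7 kcal/mol lie four in five; without a class to go by, the estimate is the electronic reaction energy plus 18.1 kcal/mol, give or take 2.0 kcal/mol. That count is mostly of cycloadditions, though, and a whole class of any kind can lie outside its margin, often at about 15 kcal/mol. In this class by itself 479 steps are counted: a median correction of +17.6 kcal/mol, with four in five from +15.8 kcal/mol to +19.3 kcal/mol; the step told here stands inside that range. On a further step of the class the estimate of the reaction energy in free energy is its electronic reaction energy plus 17.6 kcal/mol, give or take 1.8 kcal/mol, as far as that range reaches from the median; the margins told here describe the correction's spread, not the reaction energy's accuracy. For this step the coarser estimate is -39.2 kcal/mol, the computed value -38.2 kcal/mol: 1.0 kcal/mol away, inside the coarser rule's margin of 2.0 kcal/mol. The class's rule, worked likewise: -57.3 kcal/mol plus 17.6 kcal/mol gives -39.7 kcal/mol, 1.5 kcal/mol from the computed -38.2 kcal/mol, inside the class's margin of 1.8 kcal/mol; the nearer estimate is the coarser one.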